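`c1csc([C:7]#[N+:3][O-:9])c1.C[C:8](CC#N)=[CH2:4]`

We have two bonds to make, C7-C8 and O9-C4, and the whole change stands on the board as `c1csc([C:7]#[N+:3][O-:9])c1.C[C:8](CC#N)=[CH2:4]>>C[C@:8]1(CC#N)[C:7](c2cccs2)=[N:3][O:9][CH2:4]1`. Nothing on the drawing has to be cut outright. C8-C4 drops to a single bond, and C7-N3, drawn triple on the left, is drawn double on the right. The thienyl ring stays on C7, C8 carries a methyl group and a cyanomethyl group, and C4 is the methylene end of the alkene. Reading across, C7 ends up joined to C8, O9 ends up joined to C4, and N3 stays between C7 and O9, so a ring closes in the product. The step drawn here, read from left to right, is a 1,3-dipolar cycloaddition of a nitrile oxide to an alkene. At the saddle point the reacting atoms form a ring of five atoms.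

The saddle point and the minima on both sides come from an optimisation at B3LYP-D3(BJ)/def2-SVP, and we keep those structures for everything on the board; each other level is a single point on them. Two things are open. How high does the saddle point stand at each level, and what does each level give for the reaction energy? And how far does each barrier lie from the one at the level of the geometry?

We need an energy now. Energies are given in electronic energy at B3LYP-D3(BJ)/def2-SVP in the gas phase and a barrier is counted from the separated molecules, unless something else is named. The calculation starts us off with an 11.5 kcal/mol barrier at B3LYP-D3(BJ)/def2-SVP in the gas phase, in electronic energy, above the separated molecules. For the step as a whole, from the two reactants to the ring, we have a -40.5 kcal/mol reaction energy at B3LYP-D3(BJ)/def2-SVP in the gas phase, in electronic energy, between the separate, relaxed molecules of the two sides.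

Now we write PBE0-D3(BJ)/def2-SVP on the board and leave the structures alone. The saddle point now carries a 12.1 kcal/mol barrier at PBE0-D3(BJ)/def2-SVP//B3LYP-D3(BJ)/def2-SVP in the gas phase, in electronic energy, above the separated molecules. Beside it stands a -47.0 kcal/mol reaction energy at PBE0-D3(BJ)/def2-SVP//B3LYP-D3(BJ)/def2-SVP in the gas phase, in electronic energy, between the separate, relaxed molecules of the two sides. From B3LYP-D3(BJ)/def2-SVP to PBE0-D3(BJ)/def2-SVP//B3LYP-D3(BJ)/def2-SVP the barrier, counted from the separated molecules, moves by 0.6 kcal/mol: the two values count as about the same; both barriers are in electronic energy in the gas phase.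

Next on the board goes PBE0-D3(BJ)/def2-TZVP, the same name with a second basis set. For the saddle point we now have a 14.8 kcal/mol barrier at PBE0-D3(BJ)/def2-TZVP//B3LYP-D3(BJ)/def2-SVP in the gas phase, in electronic energy, above the separated molecules. The step from left to right comes to a -44.3 kcal/mol reaction energy at PBE0-D3(BJ)/def2-TZVP//B3LYP-D3(BJ)/def2-SVP in the gas phase, in electronic energy, between the separate, relaxed molecules of the two sides. From B3LYP-D3(BJ)/def2-SVP to PBE0-D3(BJ)/def2-TZVP//B3LYP-D3(BJ)/def2-SVP the barrier, counted from the separated molecules, rises by 3.3 kcal/mol; both barriers are in electronic energy in the gas phase.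

Now a different name, ωB97X-D/def2-SVP, again on the structures we started with. Our saddle point here bears a 15.7 kcal/mol barrier at ωB97X-D/def2-SVP//B3LYP-D3(BJ)/def2-SVP in the gas phase, in electronic energy, above the separated molecules. The ring product stands at a -47.3 kcal/mol reaction energy at ωB97X-D/def2-SVP//B3LYP-D3(BJ)/def2-SVP in the gas phase, in electronic energy, between the separate, relaxed molecules of the two sides. From B3LYP-D3(BJ)/def2-SVP to ωB97X-D/def2-SVP//B3LYP-D3(BJ)/def2-SVP the barrier, counted from the separated molecules, rises by 4.2 kcal/mol; both barriers are in electronic energy in the gas phase.

One name remains on our list, ωB97M-V/def2-TZVP. The saddle point takes a 16.3 kcal/mol barrier at ωB97M-V/def2-TZVP//B3LYP-D3(BJ)/def2-SVP in the gas phase, in electronic energy, above the separated molecules. For the whole step we write down a -47.7 kcal/mol reaction energy at ωB97M-V/def2-TZVP//B3LYP-D3(BJ)/def2-SVP in the gas phase, in electronic energy, between the separate, relaxed molecules of the two sides. From B3LYP-D3(BJ)/def2-SVP to ωB97M-V/def2-TZVP//B3LYP-D3(BJ)/def2-SVP the barrier, counted from the separated molecules, rises by 4.8 kcal/mol; both barriers are in electronic energy in the gas phase.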